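Four alkenes differ at one carbon: does anything at the transition state change from member to member along with the barrier?

A sceptic starts with the drawing, and here it is for the acetamido member: `C=CC[N+:5](=[CH2:4])[O-:2].CC(=O)N[C:1](C)=[CH2:8]>>C=CC[N:5]1[CH2:4][C@@:1](C)(NC(C)=O)[CH2:8][O:2]1`. What has to be known before any energy is which atoms take part, and the answer is common to all four members. The dipole `C=CC[N+:5](=[CH2:4])[O-:2]` is the same throughout. N5 carries both of its reacting ends, C4 and O2, and the alkene offers C1 and C8. C4-C1 forms and O2-C8 forms. C4-N5 drops to a single bond, and C1-C8 drops to a single bond. The product holds a ring of five atoms: N5, C4, C1, C8 and O2. The allyl arm on N5 stays as drawn in every product.

What, then, differs? The group on C1, the alkene carbon that also carries a methyl group. C8 is a plain methylene end in each alkene. The varied group therefore sits directly on an atom of a forming bond, and the question is what stands there. The acetamido alkene `[CH2:8]=[C:1](C)NC(C)=O` places a nitrogen on C1, and that nitrogen bears an acetyl group. The other three place a carbon there. In the methoxymethyl alkene `[CH2:8]=[C:1](C)COC` this carbon is a methylene with an oxygen on it, in the ethyl alkene `[CH2:8]=[C:1](C)CC` it is a methylene with a methyl group on it, and in the cyclopropyl alkene `[CH2:8]=[C:1](C)C1CC1` it belongs to a ring of three carbons. By the atom bonded to C1, the members fall into two groups: nitrogen for acetamido, carbon for methoxymethyl, ethyl and cyclopropyl.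

Does that atom change the height of the barrier? The drawing cannot tell, and heights need a convention: unless something else is named, barriers are counted from the complex of the two partners and given in electronic energy, in the gas phase, at ωB97M-V/def2-TZVP//B3LYP-D3(BJ)/def2-SVP. Each member's transition state is the exo one; the endo paths are not compared here. Endo and exo go by the alkene's methyl group here, and not by the group that is varied. Take one alkene from each group, and in the calculation the barrier in electronic energy above the complex of the two partners at ωB97M-V/def2-TZVP//B3LYP-D3(BJ)/def2-SVP in the gas phase for the methoxymethyl member, 20.2 kcal/mol, is lower than that for the acetamido member, 24.0 kcal/mol. What of the two carbon groups still open? The barrier in electronic energy above the complex of the two partners at ωB97M-V/def2-TZVP//B3LYP-D3(BJ)/def2-SVP in the gas phase for the ethyl member, 21.0 kcal/mol, and that for the cyclopropyl member, 21.3 kcal/mol, are about the same. Over all four members the computed barriers span a range of 3.8 kcal/mol between the lowest and the highest value of the barrier in electronic energy above the complex of the two partners at ωB97M-V/def2-TZVP//B3LYP-D3(BJ)/def2-SVP in the gas phase in the series.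

Four barriers leave the opening question where it was. What else differs between the members? A sceptic takes one quantity at a time and wants it for all four, since a value for a single member says nothing about a series.

Does the energy between the two ends of the path differ from member to member? In rising order of the reaction energy in electronic energy between the minima at the two ends of the path at ωB97M-V/def2-TZVP//B3LYP-D3(BJ)/def2-SVP in the gas phase: the ethyl member, -28.4 kcal/mol; the methoxymethyl member, -27.0 kcal/mol, and the cyclopropyl member, -26.5 kcal/mol, about the same; the acetamido member, -21.9 kcal/mol.

Now the transition state itself. How far have the new bonds come at the top of the climb? That question needs definitions of its own: bond orders are Wiberg bond orders in the IAO basis and charges are IAO charges, at B3LYP-D3(BJ)/def2-SVP. Where each transition state stands on its path comes next: the transition state is central in all four members. On average the two forming bonds stand at 41% of their change in bond order at the transition state of the acetamido member, and on average the two forming bonds stand at 42% of their change in bond order at the transition state of the methoxymethyl member. On average the two forming bonds stand at 41% of their change in bond order at the transition state of the ethyl member, and on average the two forming bonds stand at 41% of their change in bond order at the transition state of the cyclopropyl member.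

An average over two bonds can hide an imbalance, and a sceptic asks how evenly they change. The calculation finds a synchronicity of 0.98 at the transition state of the acetamido member and a synchronicity of 0.96 at the transition state of the methoxymethyl member. The optimised structures of the other two members carry a synchronicity of 0.95 at the transition state of the ethyl member and a synchronicity of 0.97 at the transition state of the cyclopropyl member. Bond by bond, C4-C1 and O2-C8 are about equally far along at the transition state of the acetamido member, and at the transition state of the cyclopropyl member, C4-C1 and O2-C8 are about equally far along.

That leaves the atoms. What charge does the methylene end of the alkene carry at the transition state? At C8 the values are -0.24 e on C8 at the transition state of the acetamido member and -0.22 e on C8 at the transition state of the methoxymethyl member. For the two remaining members, C8 comes out with -0.22 e on C8 at the transition state of the ethyl member and -0.22 e on C8 at the transition state of the cyclopropyl member.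

One atom is still unexamined, and it is the one the drawing pointed to from the start: C1 bears the varied group and takes up a new bond from C4. What charge does it hold at the transition state in each member? In rising order of the charge on C1 at the transition state: the cyclopropyl member, -0.02 e, and the methoxymethyl member, -0.02 e, and the ethyl member, -0.01 e, about the same; the acetamido member, 0.06 e.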